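What stands at the reacting atoms of `Clc1cccc([C:8]2=[CH:4][C@@H:2]3O[C@H:1]2[CH:7]=[CH:5]3)c1>>Clc1cccc(-[c:8]2[cH:4][cH:2]o[cH:1]2)c1.[CH:5]#[CH:7]`? An oxygen atom bridges C1 and C2, and each of these two bridgehead carbons carries one hydrogen. A chlorophenyl group, its chlorine meta to the ring link, stands on C8, next to C1; C4, next to C2, carries a hydrogen. As drawn, from left to right, this step is a retro-Diels-Alder loss of an alkyne from a 7-oxanorbornadiene to a furan.

What is each molecule? The reactant is a single bicyclic molecule, a six-membered carbon ring spanned by one oxygen atom, with two carbon-carbon double bonds in that ring. On the product side stand two molecules: a furan with the chlorophenyl group on its beta carbon C8, and acetylene, made up of C5 and C7 with one hydrogen on each.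

Which bonds are gone? Two bonds break, C2-C5 and C1-C7, the two links between the bridgeheads and the bridge that carries only hydrogens.

Which bonds are new? No pair of atoms gains a new bond; what is new lies in the bond orders as drawn. C2-C4 rises to a double bond and C8-C1 rises to a double bond, and in the same step C4-C8 drops to a single bond. C7-C5, a double bond in the reactant, is a triple bond in acetylene.

For both reaction energies the reactant side's energy is taken off the product side's: a difference between the separate, relaxed molecules of the two sides; everything here is at B3LYP-D3(BJ)/def2-SVP in the gas phase, the geometries and harmonic frequencies too; throughout this class one molecule becomes two; free energies are for ideal gases at 298.15 K, each species at 1 atm. For this step the calculation gives a reaction energy of 15.2 kcal/mol in electronic energy and of 0.1 kcal/mol in free energy: its correction is -15.1 kcal/mol. -12.6 kcal/mol is the entropy term by itself: splitting one molecule into two trades vibration for translation and rotation; the rest of the correction, -2.5 kcal/mol, is zero-point energy and thermal enthalpy.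

Taking every class together, over 8,144 computed steps in which one molecule becomes two, none larger than 24 non-hydrogen atoms, the median correction is -15.1 kcal/mol, four in five from -17.1 kcal/mol to -13.3 kcal/mol; so a step of no known class is estimated by its electronic reaction energy less 15.1 kcal/mol, with 2.0 kcal/mol as the margin. That margin comes from the steps counted, most of which lose a small molecule, and does not hold for every class: many steps that split a molecule take off about 18 kcal/mol. For the 242 steps counted in this class alone the correction has a median of -15.6 kcal/mol and spans -17.3 kcal/mol to -14.8 kcal/mol in four cases of five; this step lies inside that range. To estimate the reaction energy in free energy of a further step of this class, take 15.6 kcal/mol off its electronic reaction energy and allow 1.7 kcal/mol (how far that range reaches from its median); the two margins come from how far the corrections scatter; the error of the level itself is in neither.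

For this step the coarser estimate, 0.1 kcal/mol, meets the computed value to the tenth. The class's rule yields 15.2 kcal/mol less 15.6 kcal/mol, that is -0.4 kcal/mol, and leaves 0.5 kcal/mol to the computed 0.1 kcal/mol: inside the class's margin of 1.7 kcal/mol; on this step the rule by the count of molecules is the closer of the two.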